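What did the forecaster have in hand? It had what you have at the start of this lecture: the structures, the bonds that change, the level, the medium and the question, with no number from the calculation. Here is the reaction as drawn: `O=C(c1ccc(-[c:4]2[n:5][s:2][c:3](=O)[o:6]2)o1)C(F)(F)F>>O=C(c1ccc([C:4]#[N+:5][S-:2])o1)C(F)(F)F.O=[C:3]=[O:6]`. Look at the left side. The five-membered ring runs through S2, C3, O6, C4 and N5. C3 carries a carbonyl oxygen outside the ring, and C4 carries the furan, which in turn bears the trifluoroacetyl group. Which bonds go? C4-O6 breaks and S2-C3 breaks. Now look at the right side. C4 and N5 are drawn with a triple bond, N5 has a formal plus charge and S2 a formal minus charge, and C3 leaves with O6 and the carbonyl oxygen as a separate molecule. The step drawn here, read from left to right, is a loss of carbon dioxide from a 1,3,4-oxathiazol-2-one to a nitrile sulfide.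

How high a barrier would you guess from these drawings? The forecaster reasoned that the ring would have to give up its delocalization before the pi systems of the products could develop. That should cost energy, and the forecaster expected a step that needs heating. It argued that the furan could stabilize partial positive character at C4 as the oxygen departs. That should take something off the barrier. It judged that the trifluoroacetyl group would work slightly against this from its remote position.

And the transition state? The forecaster pictured a central one, with both bonds clearly stretched and neither of them broken. It reasoned that the long, polarizable S2-C3 would stretch further, since sulfur should tolerate the negative charge that ends up on the sulfide terminus. It thought that the stiffer C4-O6 would stretch less, since its cleavage should be coupled to the build-up of triple-bond character between C4 and N5.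

Now to the calculation, and you need its convention for energies. Unless something else is named, an energy here is an electronic energy at ωB97X-D/def2-TZVP on geometries from B3LYP-D3(BJ)/def2-SVP in the gas phase, and a barrier is counted from the reactant at its lowest located minimum. How high is the climb, then? It comes out as a 44.7 kcal/mol barrier in electronic energy above the reactant at its lowest located minimum at ωB97X-D/def2-TZVP//B3LYP-D3(BJ)/def2-SVP in the gas phase. The blind forecast of 33.0 kcal/mol for the barrier in electronic energy above the reactant at its lowest located minimum at ωB97X-D/def2-TZVP//B3LYP-D3(BJ)/def2-SVP in the gas phase lies 11.7 kcal/mol under the calculated value. For the whole step, the calculation has a reaction energy of 17.4 kcal/mol in electronic energy between the separate, relaxed molecules of the two sides at ωB97X-D/def2-TZVP//B3LYP-D3(BJ)/def2-SVP in the gas phase.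

What happens to the two ring bonds? Take the carbon-oxygen bond. The optimised structures have C4-O6 measuring 1.36 Å at the reactant end of the path, and then C4-O6 measuring 2.00 Å at the transition state. The forecast of 1.95 Å for C4-O6 is 0.05 Å shorter than the calculated value and counts as a hit.

Turn to the sulfur-carbon bond. Here you find S2-C3 measuring 1.80 Å at the reactant end of the path, and then S2-C3 measuring 2.26 Å at the transition state. The forecast of 2.30 Å for S2-C3 is 0.04 Å longer than the calculated value and counts as a hit. But the guess that S2-C3 would stretch further than C4-O6 does not hold: C4-O6 lengthens more.

Lengths are one measure, and the electrons give another, so one more convention is needed. By bond order is meant the Wiberg bond order in the IAO basis, by charge the IAO charge, at B3LYP-D3(BJ)/def2-SVP. The saddle point has C4-O6 with a bond order of 0.29 at the transition state and S2-C3 with a bond order of 0.48. The same structure carries C4-N5 with a bond order of 2.19 and C3-O6 with a bond order of 1.55. How far has each breaking bond come? C4-O6 has made 72% of its change in bond order, and S2-C3 has made 54% of its change in bond order. The two breaking bonds have made 63% of their change in bond order on average, and the calculation gives a synchronicity of 0.86 at the transition state. At the transition state, C4-O6 is further along than S2-C3. The path has a single stage.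

So what does the saddle point look like as a whole? The blind forecast that the transition state would be central does not hold: this is a late transition state.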